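Bonds first: which ones have to be made and which broken in `C[N+:3](C)([CH2:5][CH3:4])[CH-:8][c:9]1ccccn1>>[CH2:4]=[CH2:5].C[N:3](C)[CH2:8][c:9]1ccccn1`? The step drawn here, read from left to right, is an alpha',beta elimination of a free ammonium ylide over five centres, the ylide carbon taking the beta hydrogen, giving an alkene and a tertiary amine. By label, H4-C8 forms, H4-C4 breaks and C5-N3 breaks. What is the molecule on the left? It is a neutral ylide with two formal charges: N3 carries the plus charge and C8 the minus charge. N3 bears two methyl groups, an ethyl group joined through C5, and C8. C4 is the methyl end of that ethyl group, with H4 as one of its three hydrogens. C8 holds one hydrogen and is bonded to C9, a ring carbon next to the nitrogen of a pyridine ring. And what do you find on the right? You find two molecules, neither with a formal charge. One is ethene, `[CH2:4]=[CH2:5]`: C4-C5 rises to a double bond, and each of its two carbons carries two hydrogens. The other is the tertiary amine `C[N:3](C)[CH2:8][c:9]1ccccn1`: N3 carries the two methyl groups and C8, and C8 is now a methylene carbon between N3 and C9, with the former H4 as its second hydrogen. Reaction energies are differences between the separate, relaxed molecules of the two sides; the energies are electronic, in the gas phase; the geometries come from B3LYP-D3(BJ)/def2-SVP and stay the same at both levels. For this step the calculation gives a reaction energy of -13.3 kcal/mol at B3LYP-D3(BJ)/def2-SVP and of -17.6 kcal/mol at B3LYP-D3(BJ)/def2-TZVP: a shift of -4.3 kcal/mol. Among the 35 steps counted for this class, the shift has a median of -2.2 kcal/mol, eight of ten from -3.3 kcal/mol to -1.0 kcal/mol; this step, one of those counted, lies under that span. With a further step of this class in hand, its reaction energy at B3LYP-D3(BJ)/def2-SVP less 2.2 kcal/mol stands for the one at B3LYP-D3(BJ)/def2-TZVP, allowing 1.2 kcal/mol (how far that span reaches from its median); that margin is on the change of level alone; a margin of more than half the median (1.2 kcal/mol on 2.2 kcal/mol) leaves the sign of the shift settled in eight cases of ten and its size open between -3.3 kcal/mol and -1.0 kcal/mol: what carries over is which way, not how far. On this step: -13.3 kcal/mol less 2.2 kcal/mol gives -15.5 kcal/mol; the value computed at B3LYP-D3(BJ)/def2-TZVP is -17.6 kcal/mol; the two values lie 2.1 kcal/mol apart, outside the margin; the rule aside, 4.3 kcal/mol separates the value at B3LYP-D3(BJ)/def2-SVP from the value at B3LYP-D3(BJ)/def2-TZVP.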